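Study note on one step, starting from the drawing: `[F-:7].C[N+:4](C)(C)[CH2:1]c1ccc(C#N)cc1>>N#Cc1ccc([CH2:1][F:7])cc1.C[N:4](C)C`. C1 is a methylene carbon. One side of it holds the benzene ring and the other holds N4, which bears the formal positive charge and three methyl groups. The cyano group stands on the ring para to C1. Left of the arrow, F7 is a lone fluoride ion with a formal negative charge. Right of the arrow both formal charges are gone: F7 sits on C1, and N4 is the nitrogen of a neutral amine with its three methyl groups.

The step drawn here, read from left to right, is a bimolecular nucleophilic substitution at an onium salt by an anion.

Partner A is `[F-:7]`, which bears F7, and partner B is `C[N+:4](C)(C)[CH2:1]c1ccc(C#N)cc1`, which bears C1 and N4.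

What has to change? F7-C1 forms and C1-N4 breaks. The ring, the cyano group and the methyl groups stay as drawn.

What can be reasoned from the structures alone? The forecaster reasoned that a small, hard, heavily solvated fluoride would be a demanding attacker. The forecaster thought that the ring should help at C1. It reasoned that the cyano group should help too by stabilising negative charge at C1. The forecaster expected these two groups to lower the barrier against a plain alkyl onium salt. The forecaster expected C1-N4 to be stretched at the transition state and expected F7-C1 to stay longer than in the product. The forecaster reasoned that a poor nucleophile and a good neutral leaving group should put C1-N4 further along than F7-C1 at the transition state.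

On to the calculation, and the path comes first. The path runs in one stage. At its saddle point, the optimised structure has 1.92 Å for F7-C1 and 2.15 Å for C1-N4 at the transition state. The ends of the path frame these two values: C1-N4 at 1.53 Å at the reactant end of the path and F7-C1 at 1.43 Å at the product end of the path. For the forming bond, the blind forecast of 2.00 Å for F7-C1 at the transition state came out 0.08 Å too long, which counts as a hit. The forecast of 2.10 Å for C1-N4 came out 0.05 Å too short, which counts as a hit.

How far has each bond come? Bond orders are Wiberg bond orders in the IAO basis and charges are IAO charges, at B3LYP-D3(BJ)/ma-def2-SVP (with p functions on hydrogen). Read that way, the saddle point carries a bond order of 0.35 for F7-C1 at the transition state and a bond order of 0.36 for C1-N4. F7-C1 has made 40% of its change in bond order, and C1-N4 has made 61% of its change in bond order. On average the two forming and breaking bonds stand at 51% of their change in bond order, and the calculation adds a synchronicity of 0.80 at the transition state. This is a central transition state. The blind forecast that C1-N4 would be further along than F7-C1 at the transition state has the numbers leaning for it: they put C1-N4 ahead, though not by enough on every measure for a firm call.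

Which partner gives electrons? Partner A has given up 0.28 e of charge at the transition state, and partner B has taken up 0.28 e of charge at the transition state. On the orbital side, the gap from the HOMO of partner A to the LUMO of partner B at B3LYP-D3(BJ)/ma-def2-SVP (with p functions on hydrogen), 4.9 eV, is smaller than the gap from the HOMO of partner B to the LUMO of partner A at B3LYP-D3(BJ)/ma-def2-SVP (with p functions on hydrogen), 12.1 eV.

Now the energies. The level is ωB97M-V/def2-TZVP//B3LYP-D3(BJ)/ma-def2-SVP (with p functions on hydrogen) in a conductor-like polarizable continuum model of acetonitrile, the energies are given in electronic energy and a barrier is counted from the complex of the two partners, unless something else is named; the geometries were optimised in that medium too. How high is the climb? The saddle point stands at a barrier of 28.2 kcal/mol in electronic energy above the complex of the two partners at ωB97M-V/def2-TZVP//B3LYP-D3(BJ)/ma-def2-SVP (with p functions on hydrogen) in a conductor-like polarizable continuum model of acetonitrile. The blind forecast of 17.0 kcal/mol for the barrier in electronic energy above the complex of the two partners at ωB97M-V/def2-TZVP//B3LYP-D3(BJ)/ma-def2-SVP (with p functions on hydrogen) in a conductor-like polarizable continuum model of acetonitrile came out 11.2 kcal/mol too low.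

What does it cost to bend each partner into shape, and what comes back from their contact? The 0.0 kcal/mol of electronic energy to distort partner A, the 32.3 kcal/mol of electronic energy to distort partner B and the electronic interaction energy of -12.6 kcal/mol between them add up to the barrier of 19.7 kcal/mol in electronic energy above the separated molecules at B3LYP-D3(BJ)/ma-def2-SVP (with p functions on hydrogen) in a conductor-like polarizable continuum model of acetonitrile.

Last question: where does the step end? The path finishes on a reaction energy that comes to 4.4 kcal/mol in electronic energy between the minima at the two ends of the path at ωB97M-V/def2-TZVP//B3LYP-D3(BJ)/ma-def2-SVP (with p functions on hydrogen) in a conductor-like polarizable continuum model of acetonitrile.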